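The bonds to be made and broken stand in the labelled reaction `NC(=O)C1C[CH2:7]1.N=[C:6]=[CH2:5]>>[H]/N=[C:6](/[CH3:5])[CH:7]1CC1C(N)=O`: C5-H7 and C7-C6 form, C7-H7 breaks, and C5-C6 drops to a single bond. This step is classed by the bonds that change in it: a carbon-carbon bond forms, a carbon-hydrogen bond forms, a carbon-hydrogen bond breaks and a carbon-carbon double bond becomes a single bond; the other members are steps that start from two molecules, taken from a public data set and computed anew, that share this pattern. The sorting looks at the changing bonds and at which of them share an atom, at nothing beyond in the molecules; the members hold up to 10 non-hydrogen atoms.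

One molecule, `NC(=O)C1C[CH2:7]1`, is cyclopropanecarboxamide, a three-membered carbon ring with a primary carboxamide group on one ring carbon. C7 is a ring methylene carbon directly bonded to that substituted carbon and to the remaining ring methylene carbon, and H7 is one of its two hydrogens. The other molecule, `N=[C:6]=[CH2:5]`, is the parent ketenimine, an open chain of two carbons and a nitrogen. C5 is its terminal methylene carbon and bears two hydrogens and no other substituent. C6 is the central carbon, doubly bonded to both C5 and the nitrogen, and the nitrogen carries one hydrogen. At the saddle point the reacting atoms C5, C6, C7 and H7 form a ring of four atoms. The product, `[H]/N=[C:6](/[CH3:5])[CH:7]1CC1C(N)=O`, is an imine in which C5 is now a methyl carbon and C6 bears that methyl group and the ring carbon C7. C7 now bears one hydrogen and the new substituent, on the ring carbon adjacent to the one with the carboxamide group.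

The geometries come from B3LYP-D3(BJ)/def2-SVP; the barriers, electronic energies in the gas phase, count from the separated molecules. 66.1 kcal/mol at B3LYP-D3(BJ)/def2-SVP, 70.5 kcal/mol at ωB97M-V/def2-TZVP: this step's barrier moves by +4.4 kcal/mol between the two. Eight of ten of the 86 steps of its class computed alike show a move between +1.1 kcal/mol and +5.8 kcal/mol, with a median of +3.6 kcal/mol: this step lies inside that span. Take the barrier at B3LYP-D3(BJ)/def2-SVP of a next step computed alike and add the median of its class; the barrier at ωB97M-V/def2-TZVP should lie within 2.5 kcal/mol of that: the sum lay that near in eight of ten or more of the steps counted. If nothing is added, this step's barrier at B3LYP-D3(BJ)/def2-SVP is 4.4 kcal/mol off the one at ωB97M-V/def2-TZVP; with the median added the sum reads 69.7 kcal/mol and misses by 0.8 kcal/mol: within the allowance. This step is itself among the 86 steps counted.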